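Read as drawn, the step `C=CC[N+:3](=[CH2:2])[O-:1].COC[CH:7]=[CH2:8]>>C=CC[N:3]1[CH2:2][C@@H:7](COC)[CH2:8][O:1]1` carries an allyl group on N3 and a methoxymethyl group on C7, and each of these is the sole substituent beyond the reacting atoms in its molecule. As drawn, from left to right, this step is a 1,3-dipolar cycloaddition of a nitrone to an alkene. The nitrone `C=CC[N+:3](=[CH2:2])[O-:1]` has N3 at its centre, formally positive, doubly bonded to the methylene carbon C2 and singly bonded to O1, which holds the formal negative charge. Its allyl group has a carbon-carbon double bond of its own, which stands one methylene away from N3 and apart from the reacting atoms. The alkene `COC[CH:7]=[CH2:8]` has its double bond between C7 and the terminal methylene C8. C7 bears one hydrogen and the methoxymethyl group, and C8 bears two hydrogens, as C2 does on the other partner. Reading across the arrow, two bonds form, each joining an end of the nitrone to an end of the alkene: C2-C7 joins carbon to carbon, and O1-C8 joins oxygen to carbon. C2-N3 drops to a single bond, and C7-C8 drops to a single bond. At the saddle point, the calculation has O1, C2, N3, C7 and C8 in a ring of five atoms, and this transition state is the endo one. The product `C=CC[N:3]1[CH2:2][C@@H:7](COC)[CH2:8][O:1]1` is a neutral five-membered ring that holds both new bonds, with the allyl group still on N3 and the methoxymethyl group on C7, now a stereocentre. Gas phase, electronic energies, barriers from the separated molecules; the geometries come from B3LYP-D3(BJ)/def2-SVP. 11.9 kcal/mol at M06-2X/def2-TZVP, 11.4 kcal/mol at ωB97M-V/def2-TZVP: this step's barrier moves by -0.5 kcal/mol between the two. Over 299 steps of the class, computed alike, that change has a median of -0.7 kcal/mol; its middle eight tenths run from -1.3 kcal/mol to -0.2 kcal/mol: this step lies inside that span. For a next step of this class computed alike: add the class's median to the barrier at M06-2X/def2-TZVP and allow for 0.6 kcal/mol: so near the sum came to the barrier at ωB97M-V/def2-TZVP in eight of ten or more of these steps. Tried on this step: 11.2 kcal/mol expected, 11.4 kcal/mol found at ωB97M-V/def2-TZVP: off by 0.2 kcal/mol, inside the allowance.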